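On seeing the structures, the forecaster thought of a five-membered ring closing in one go. What can be read off the drawing itself? Partner A is `C[N-:7][N+:1]#[C:8]C(C)=O`, which bears N1, N7 and C8, and partner B is `N#C/[CH:6]=[CH:4]\C#N`, which bears C4 and C6. The whole change is `CC(=O)[C:8]#[N+:1][N-:7]C.N#C/[CH:6]=[CH:4]\C#N>>CC(=O)[C:8]1=[N:1][N:7](C)[C@@H:4](C#N)[C@H:6]1C#N`. C8 carries an acetyl group and N7 a methyl group. C4 and C6 each carry a cyano group and a hydrogen. Two bonds form: C8-C6 forms, and N7-C4 forms, and the product `CC(=O)C1=NN(C)[C@@H](C#N)[C@H]1C#N` holds a ring of five atoms.

Which end of partner A would reach the alkene sooner? The forecaster reasoned that the two cyano groups leave the double bond poor in electrons, so that donation from partner A into partner B should steer the addition. It reasoned that the highest occupied orbital has its larger lobe on the carbon end. The methyl group on N7 was expected to push density toward that end, while the acetyl group on C8 was expected to offset this only in part. The carbon-carbon contact should therefore be the shorter of the two at the saddle point. How high would the climb be? The forecaster judged partner B a strong acceptor and partner A still reactive, so it expected a low barrier from the complex. It argued that two new single bonds bought with two pi bonds should release much energy. A low barrier and a strong release of energy should, in the forecaster's view, put the saddle point close to the starting side, with both new bonds still long.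

What has to be known before any of this can be weighed? A saddle point must exist and be of the right kind. The optimised structure carries a single imaginary frequency of 295i cm-1, and the path has a single stage. The reacting atoms form a ring of five atoms there.

Next, the carbon-carbon contact. The geometry has C8-C6 measuring 2.19 Å at the transition state, against C8-C6 measuring 1.53 Å at the product end of the path. The blind forecast of 2.20 Å for C8-C6 at the transition state is 0.01 Å longer than the calculated value and counts as a hit.

How is it with the nitrogen end? Here the structure shows N7-C4 measuring 2.49 Å, against N7-C4 measuring 1.48 Å at the product end of the path. On this distance, the blind forecast of 2.55 Å for N7-C4 at the transition state is 0.06 Å longer than the calculated value and counts as a hit.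

Lengths alone do not tell how much bonding is there, and a definition is needed: bond orders are Wiberg bond orders in the IAO basis, at B3LYP-D3(BJ)/def2-SVP. By that count C8-C6 stands at 29% of its change in bond order at the transition state, and N7-C4 stands at 19% of its change in bond order. Over both, the two forming bonds have made 24% of their change in bond order on average. As to where the saddle point lies on the path, the blind forecast that the transition state would be early holds: the saddle point is early.

What do the frontier orbitals of the two molecules say? In the calculation, the gap from the HOMO of partner B to the LUMO of partner A at B3LYP-D3(BJ)/def2-SVP, 6.9 eV, is larger than the gap from the HOMO of partner A to the LUMO of partner B at B3LYP-D3(BJ)/def2-SVP, 3.3 eV.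

Only the energies remain, and they need a convention: energies are given in electronic energy at ωB97M-V/def2-TZVP//B3LYP-D3(BJ)/def2-SVP in the gas phase, unless something else is named, and a barrier is counted from the complex of the two partners. How much is released along the path? The answer is a reaction energy of -56.3 kcal/mol in electronic energy between the minima at the two ends of the path at ωB97M-V/def2-TZVP//B3LYP-D3(BJ)/def2-SVP in the gas phase. How much does the height of the climb depend on the functional? One check yields a barrier in electronic energy above the complex of the two partners at M06-2X/6-311+G(d,p)//B3LYP-D3(BJ)/def2-SVP in the gas phase that comes to 10.4 kcal/mol. Another yields a barrier in electronic energy above the complex of the two partners at ωB97X-D/def2-TZVP//B3LYP-D3(BJ)/def2-SVP in the gas phase that comes to 10.6 kcal/mol. The reference treatment has a barrier in electronic energy above the complex of the two partners at ωB97M-V/def2-TZVP//B3LYP-D3(BJ)/def2-SVP in the gas phase that comes to 9.7 kcal/mol. The blind forecast of 11.0 kcal/mol for the barrier in electronic energy above the complex of the two partners at ωB97M-V/def2-TZVP//B3LYP-D3(BJ)/def2-SVP in the gas phase lies 1.3 kcal/mol over the calculated value and counts as a hit.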